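I look at the ring in `COc1ccc([C:3]2=[CH:6][C@H:7](C)[S:1](=O)(=O)[CH2:4]2)cc1`. It has five atoms. S1 carries two oxygens and sits between C4 and C7. C4 is a plain methylene. C7 carries one hydrogen and a methyl group. C3 carries the para-methoxyphenyl group, and a double bond joins C3 to C6.

Now I ask what must change. Two bonds break, C7-S1 and C4-S1, and S1 leaves with its two oxygens as sulfur dioxide. C7-C6 rises to a double bond. C3-C4 rises to a double bond too. C6-C3 drops to a single bond. That gives an open diene. C7 keeps its methyl, so the new double bond at C7 can come out in two ways. I fix that as the fork: one reactant, one list of bonds, two names for the outcome.

Written out, the E-alkene path is `COc1ccc([C:3]2=[CH:6][C@H:7](C)[S:1](=O)(=O)[CH2:4]2)cc1>>COc1ccc([C:3](/[CH:6]=[CH:7]/C)=[CH2:4])cc1.O=[S:1]=O`. The Z-alkene path is `COc1ccc([C:3]2=[CH:6][C@H:7](C)[S:1](=O)(=O)[CH2:4]2)cc1>>COc1ccc([C:3](/[CH:6]=[CH:7]\C)=[CH2:4])cc1.O=[S:1]=O`.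

What should tell them apart? The forecaster pictured the methyl on C7 turning either outward or inward during the opening. Outward turning would give the E-alkene, and inward turning would give the Z-alkene. The forecaster reasoned that an inward methyl would pass close to C4 and to the oxygens on S1. It judged that this passage would carry an energy penalty. It reasoned that the anisyl group on C3 would act equally on both paths. The forecaster expected that the E-alkene path would have the lower barrier, and it guessed a size for the gap.

What follows is electronic energy at ωB97M-V/def2-TZVP on geometries from B3LYP-D3(BJ)/def2-SVP in the gas phase wherever nothing else is named, with each barrier counted from the reactant at its lowest located minimum. On the two barriers, the blind forecast that the E-alkene path would have the lower barrier holds: the barrier in electronic energy above the reactant at its lowest located minimum at ωB97M-V/def2-TZVP//B3LYP-D3(BJ)/def2-SVP in the gas phase on the Z-alkene path, 38.6 kcal/mol, is higher than that on the E-alkene path, 32.5 kcal/mol. The blind forecast of 3.0 kcal/mol for the gap by which the E-alkene path would lie below the other, both barriers taken in electronic energy above the reactant at its lowest located minimum at ωB97M-V/def2-TZVP//B3LYP-D3(BJ)/def2-SVP in the gas phase, came out 3.1 kcal/mol too small.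

I put the result down plainly: the E-alkene path is favoured over the Z-alkene path, of the paths computed. In numbers, the barrier in electronic energy above the reactant at its lowest located minimum at ωB97M-V/def2-TZVP//B3LYP-D3(BJ)/def2-SVP in the gas phase of the E-alkene path lies 6.1 kcal/mol below that of the Z-alkene path.

Next I check where each path ends. The reaction energy in electronic energy between the separate, relaxed molecules of the two sides at ωB97M-V/def2-TZVP//B3LYP-D3(BJ)/def2-SVP in the gas phase on the Z-alkene path, 21.2 kcal/mol, is higher than that on the E-alkene path, 18.9 kcal/mol.

Now I walk to each transition state, one path at a time. By bond order is meant the Wiberg bond order in the IAO basis, at B3LYP-D3(BJ)/def2-SVP. I take the E-alkene path to start with. Its saddle point shows lengths of 2.48 Å for C7-S1 and 2.07 Å for C4-S1 at the E-alkene transition state. At the E-alkene transition state, C7-S1 is further along than C4-S1. The two breaking bonds have made 50% of their change in bond order on average at the E-alkene transition state, and I note a synchronicity of 0.71 at the E-alkene transition state.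

Then I turn to the Z-alkene path. Its saddle point shows lengths of 2.53 Å for C7-S1 and 2.13 Å for C4-S1 at the Z-alkene transition state. At the Z-alkene transition state, C4-S1 is less advanced than C7-S1. The two breaking bonds have made 55% of their change in bond order on average at the Z-alkene transition state, and I note a synchronicity of 0.77 at the Z-alkene transition state.

Where do these saddle points sit along the way? The transition state is central in both paths.

I set the two structures side by side, one question at a time. For the bond to C7, C7-S1 at the E-alkene transition state, 2.48 Å, is shorter than that bond at the Z-alkene transition state, 2.53 Å. For the balance between the two breaking bonds, the synchronicity at the Z-alkene transition state, 0.77, is larger than that at the E-alkene transition state, 0.71.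

One more look at the barriers, on the geometry's own functional: the barrier in electronic energy above the reactant at its lowest located minimum at B3LYP-D3(BJ)/def2-SVP in the gas phase on the E-alkene path, 19.6 kcal/mol, is lower than that on the Z-alkene path, 24.0 kcal/mol.

Does the barrier go along with the C4-S1 distance at the transition state?

In this pair the lower barrier in electronic energy above the reactant at its lowest located minimum at ωB97M-V/def2-TZVP//B3LYP-D3(BJ)/def2-SVP in the gas phase goes with the shorter C4-S1 distance at the transition state.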